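Question: for the reaction `NO[C:4](N)=[O:8].[CH3:3][CH2:7][OH:5]>>[CH2:3]=[CH2:7].NO[C:4](N)([OH:8])[OH:5]`, what did a forecast made from the structures alone say about the barrier, the two carbon-oxygen distances at the saddle point and the position of the transition state, and what does the calculation say on each?

The forecaster could see the drawn structures, the bonds that change, and the level and medium of the calculation. No energy, length, bond order or charge was shown to it.

The structures say this much. The reactants are `NO[C:4](N)=[O:8]` and `[CH3:3][CH2:7][OH:5]`, and the products are `[CH2:3]=[CH2:7]` and `NO[C:4](N)([OH:8])[OH:5]`. Between the two sides O5-C4 forms and H3-O8 forms, while C3-H3 breaks and C7-O5 breaks. C4-O8 drops to a single bond, and C7-C3 rises to a double bond. In the reactant C4 carries an amino group, an aminooxy group and the doubly bonded O8. In the product it carries the same two groups and two hydroxyl groups, one with O5 and one with O8 and H3. The reacting atoms H3, C3, C7, O5, C4 and O8 form a ring of six atoms at the transition state.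

Now the forecast. The forecaster reasoned that the amino group and the aminooxy group on C4 both feed lone-pair density into the carbonyl group and make C4 a poor electrophile. It reasoned that O5 would therefore have to come close to C4 before the new bond is of use, so the O5-C4 distance at the saddle point should be fairly short. The forecaster thought of C7-O5 as a strong single bond to a primary carbon that has nothing to steady a positive charge on C7. It expected that bond to be largely broken at the saddle point. The forecaster judged that C3-H3 is an unactivated alkyl bond to hydrogen. In the forecaster's view, two strong single bonds would be given up for an ordinary bond of oxygen to hydrogen and a weak carbon-oxygen bond at a tetrahedral centre. It reasoned that the new pi bond of the alkene would repay the loss of the carbonyl pi bond only in part. The products were therefore expected to lie above the reactants, and the barrier was expected to be of the kind that the forecaster thought typical of eliminations from unactivated alcohols. The forecaster concluded that the transition state should be late, because the step was thought to cost energy and the groups on C4 were thought to delay the new bond.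

Bond orders (Wiberg, IAO basis) and IAO charges are ours, at B3LYP-D3(BJ)/def2-SVP on the geometries of the RGD1 data set. The saddle point and the energies are that set's own: electronic energies at B3LYP-D3/TZVP in the gas phase, each side as the set optimised it, each molecule on its own. The set assigned the saddle point to this reaction with a trained classifier, and it reports no path followed from it at a DFT level.

Geometry comes before energy. The optimised saddle point has O5-C4 measuring 1.70 Å at the transition state. On this distance, the forecast of 1.70 Å for O5-C4 came out exactly right, which counts as a hit. The bond that releases the alkene appears with C7-O5 measuring 1.97 Å. The forecast of 2.00 Å for C7-O5 came out 0.03 Å too long, which counts as a hit. The hydrogen sits between its two partners, with C3-H3 measuring 1.32 Å and H3-O8 measuring 1.30 Å.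

The bond orders belong to the same picture. They show a bond order of 0.54 for O5-C4 and a bond order of 0.42 for C7-O5. At the transition state, O5-C4 and C7-O5 are about equally far along. For the two bonds of H3 the analysis gives a bond order of 0.47 for C3-H3 at the transition state and a bond order of 0.37 for H3-O8. The two bonds that change only in order show a bond order of 1.29 for C4-O8 and a bond order of 1.36 for C7-C3. Counted over the ring, the four forming and breaking bonds have made 52% of their change in bond order on average, and the analysis yields a synchronicity of 0.93 at the transition state. As to where the saddle point stands between the two sides, the blind forecast that the transition state would be late does not hold: this is a central transition state.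

Last the energies. The two sides differ by a 26.0 kcal/mol reaction energy. The way back has a reverse barrier of 39.4 kcal/mol above the separate products. In the forward direction the calculation finds a 65.4 kcal/mol barrier above the separate reactants. For this height, the blind forecast of 58.0 kcal/mol for the barrier came out 7.4 kcal/mol too low.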